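One bond has to be made and one broken in `CC(C)(C)OC(=O)C[S:2][O:1][CH2:5][C:9]#[CH:7]>>CC(C)(C)OC(=O)C[S@@:2]([CH:7]=[C:9]=[CH2:5])=[O:1]`: C7-S2 forms, joining the sulfur to the terminal alkyne carbon, and C5-O1 breaks, parting the oxygen from the propargylic methylene carbon. The reactant is a sulfenate ester with an open chain of atoms running S2, O1, C5, C9, C7. S2 carries, besides O1, a methylene group, and that methylene stands on the carbonyl carbon of a tert-butyl ester. O1 holds the propargyl group: C5 bears two hydrogens, C9 bears no hydrogen and is triply bonded to C7, and C7 bears one hydrogen at the end of the chain. At the transition state, these five atoms form a ring. The product is a sulfoxide: O1-S2 rises to a double bond, C9-C5 rises to a double bond, and C7-C9 drops to a double bond, which leaves an allene with C9 at its centre, C5 as its terminal methylene and C7 bearing S2 and one hydrogen. A card (a summary in numbers, counted over reactions of one class) of this reaction's class rests on 38 reactions that we have computed ourselves; each is, as drawn, a [2,3]-sigmatropic rearrangement of a propargylic sulfenate to an allenyl sulfoxide; these reactions all start from a prop-2-ynyl sulfenate whose sulfur stands on a CH2 group. The setting: electronic energy, ωB97M-V/def2-TZVP//B3LYP-D3(BJ)/def2-SVP, the gas phase; a barrier is measured from the minimum at the reactant end of the path. 23.1 kcal/mol is the card's median barrier, and 22.3 kcal/mol to 24.0 kcal/mol holds eight of ten of its barriers. Estimating each member by the median of all the others gives a mean absolute error of 0.5 kcal/mol, and 100% of the members come out within two kcal/mol. The card's estimate for this reaction, made without it, comes to 23.1 kcal/mol. This reaction's barrier from the calculation itself is 23.7 kcal/mol. That lies inside the span of the card's middle eight tenths. By 0.6 kcal/mol the estimate is too low: a miss about as large as the card's mean error, 0.5 kcal/mol. At the saddle point, C7-S2 measures 2.27 Å to 2.37 Å in eight of ten of the card's reactions, 2.32 Å by the card's estimate and 2.30 Å in the calculation; C5-O1 measures 1.83 Å to 1.94 Å in eight of ten of the card's reactions, 1.87 Å by the card's estimate and 1.92 Å in the calculation.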